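What can be read off the drawings, before anything is computed? In `[CH3:1][NH:5][CH:7]=[O:3]` and in `[O:3]=[CH:7][NH:5][CH2:1]CO` a formyl group stands on N5, and N5 also carries C1. The two differ at one place: in the hydrogen member C1 bears a hydrogen there, and in the hydroxymethyl member it bears a hydroxymethyl group. Which bonds must change? C1-O3 forms and C1-N5 breaks, while N5-C7 rises to a double bond and C7-O3 drops to a single bond. The ends of the paths are `[H]/[N:5]=[CH:7]/[O:3][CH3:1]` and `[H]/[N:5]=[CH:7]/[O:3][CH2:1]CO`. The reacting atoms form a ring of four atoms at the transition state. The group that varies sits on C1 itself, the atom that gains one bond and loses another.

What should that group do to the barrier? The forecaster pictured C1 between N5 and O3 with a good deal of positive character. It reasoned, mistakenly, that the carbon-carbon bond on C1 could donate into the emptying orbital, and that a methyl carbon would have only its carbon-hydrogen bonds to offer; in fact such donation comes not from C1's own bonds but from the other bonds on an adjacent carbon. The hydroxyl should work against the migration by induction, but it might also reach N5 or O3 through a weak contact. The forecaster thought that the same hydroxyl could reach the carbonyl oxygen in the reactant and pay back part of that gain. The forecaster concluded that the help would outweigh the penalties and that the hydroxymethyl member would have the lower barrier by a gap it named in advance.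

Energies are given in electronic energy at ωB97M-V/def2-TZVP//B3LYP-D3(BJ)/def2-SVP in the gas phase, unless something else is named, and a barrier is counted from the minimum at the reactant end of the path. On the direction of the effect, the blind forecast that the hydroxymethyl member would have the lower barrier holds: the barrier in electronic energy above the minimum at the reactant end of the path at ωB97M-V/def2-TZVP//B3LYP-D3(BJ)/def2-SVP in the gas phase for the hydrogen member, 74.6 kcal/mol, is higher than that for the hydroxymethyl member, 70.4 kcal/mol. And what is its size? The barrier in electronic energy above the minimum at the reactant end of the path at ωB97M-V/def2-TZVP//B3LYP-D3(BJ)/def2-SVP in the gas phase of the hydroxymethyl member lies 4.2 kcal/mol below that of the hydrogen member. The blind forecast of 2.0 kcal/mol for the gap by which the hydroxymethyl member would lie below the other, both barriers taken in electronic energy above the minimum at the reactant end of the path at ωB97M-V/def2-TZVP//B3LYP-D3(BJ)/def2-SVP in the gas phase, came out 2.2 kcal/mol too small.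

What has to be known next is what the transition states look like around C1, the atom that carries the group. Start with the breaking bond, C1-N5: how long is it at the saddle point? C1-N5 at the transition state of the hydrogen member, 2.16 Å, is shorter than that bond at the transition state of the hydroxymethyl member, 2.30 Å. The forming bond, C1-O3, needs the same question. C1-O3 at the transition state of the hydroxymethyl member, 2.16 Å, is longer than that bond at the transition state of the hydrogen member, 2.08 Å.

Bond order gives a second measure: by bond order is meant the Wiberg bond order in the IAO basis, at B3LYP-D3(BJ)/def2-SVP. How far have the forming and breaking bonds come on average? The mean share of their change in bond order that the two forming and breaking bonds have made at the transition state of the hydrogen member, 51%, and that at the transition state of the hydroxymethyl member, 52%, are about the same. How evenly do they change? The synchronicity at the transition state of the hydrogen member, 0.86, is larger than that at the transition state of the hydroxymethyl member, 0.74. Which of the two is further along in the hydroxymethyl member? At the transition state of the hydroxymethyl member, C1-N5 is further along than C1-O3. And where on the path does the saddle point stand? The transition state is central in both members. Where does each step end? Side by side, the reaction energy in electronic energy between the minima at the two ends of the path at ωB97M-V/def2-TZVP//B3LYP-D3(BJ)/def2-SVP in the gas phase for the hydrogen member, 16.2 kcal/mol, is lower than that for the hydroxymethyl member, 17.6 kcal/mol.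

Does the C1-O3 distance at the transition state go along with the barrier in this pair?

In this pair the lower barrier in electronic energy above the minimum at the reactant end of the path at ωB97M-V/def2-TZVP//B3LYP-D3(BJ)/def2-SVP in the gas phase goes with the longer C1-O3 distance at the transition state.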